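`FC(F)[CH2:1][OH:7].CC(C)[N:9]=[C:4](C)C>>FC(F)[CH:1]=[O:7].CC(C)[NH:9][CH:4](C)C`

`FC(F)[CH2:1][OH:7].CC[N:9]=[C:4](C)C>>FC(F)[CH:1]=[O:7].CC[NH:9][CH:4](C)C`

As drawn, from left to right, either reaction is an uncatalysed transfer of two hydrogens from an alcohol to an imine.

Same in both: the alcohol, the carbon end of the imine, and every bond change. The alcohol is difluoroethanol, `[OH:7][CH2:1]C(F)F`. C1 carries O7, H1 and one further hydrogen, and its other neighbour is a carbon with two fluorines on it. H7 is bonded to O7. In the imine, N9 is double-bonded to C4, and C4 carries two methyl groups.

Two bonds form, H1-C4 and H7-N9, and two break, H1-C1 and O7-H7. That moves H1 from C1 to C4 and H7 from O7 to N9. C1-O7 rises to a double bond, and C4-N9 drops to a single bond.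

The one changed group is on N9, an atom that gains a bond: the isopropyl member has an isopropyl group there, the ethyl member an ethyl group. This group is bonded directly to N9 in reactant and product.

Both reactions give difluoroacetaldehyde, `[O:7]=[CH:1]C(F)F`. The second product is an amine with the former H7 on N9 and the former H1 on C4: diisopropylamine, `CC(C)NC(C)C`, for the isopropyl member, and ethyl isopropyl amine, `CCNC(C)C`, for the ethyl member.

The geometries come from B3LYP-D3(BJ)/def2-SVP for both levels; a barrier means, for both members, the height above the separated molecules; electronic energy and the gas phase apply to every barrier here; no lower barrier is named where the two lie within 1.0 kcal/mol.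

The barriers at B3LYP/def2-SVP are 22.3 kcal/mol for the isopropyl member and 20.9 kcal/mol for the ethyl member; the ethyl member's is the lower by 1.4 kcal/mol.

The isopropyl member comes to a barrier of 13.8 kcal/mol at B3LYP-D3(BJ)/def2-SVP, the ethyl member to one of 13.3 kcal/mol; the gap, 0.5 kcal/mol, is too close to call.

With the change of level the isopropyl member's barrier moves by -8.5 kcal/mol and the ethyl member's by -7.6 kcal/mol; the ethyl member's barrier less the isopropyl member's makes a gap of -1.4 kcal/mol before the change and of -0.5 kcal/mol after, a move of 0.9 kcal/mol.

Across 192 counted pairs of 189 reactions in this class, by size, the median move is 6.5 kcal/mol for a barrier and 0.3 kcal/mol for a gap, and eight gaps of ten move by 0.9 kcal/mol or less; 99 of the pairs have a gap that is called at B3LYP/def2-SVP: at B3LYP-D3(BJ)/def2-SVP the order is kept in 89 of these, turned round in none and too close to call in 10; this pair is among those counted.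

Should a further pair of this class come up, the gap at B3LYP-D3(BJ)/def2-SVP is usually found within 0.9 kcal/mol of the gap at B3LYP/def2-SVP; a single barrier is another matter: its median move, 6.5 kcal/mol, is at least twice the gap's, 0.3 kcal/mol; the 0.9 kcal/mol comes from the spread of the gaps' moves and says nothing of the error of either level.

Here the gap moves by 0.9 kcal/mol, which is within the allowance of 0.9 kcal/mol; the pair's order, called at B3LYP/def2-SVP, comes too close to call at B3LYP-D3(BJ)/def2-SVP.

How often such an estimate holds was counted on some computed cases of the class; for further cases it may hold less often.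

On the same geometries the more reliable ωB97M-V/def2-TZVP gives barriers of 25.0 kcal/mol for the isopropyl member and 25.0 kcal/mol for the ethyl member.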